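What is each molecule in this step, and which atoms end up bonded to which?

Start with the groups at the reacting atoms, as the drawing has them: `C[N-:8][N+:5]#[C:2]C(F)(F)F.C[C:3](c1c(F)c(F)c(F)c(F)c1F)=[O:4]>>C[N:8]1[N:5]=[C:2](C(F)(F)F)[O:4][C@:3]1(C)c1c(F)c(F)c(F)c(F)c1F`. On the left, N8 carries a methyl group and C2 a trifluoromethyl group. C3, the carbonyl carbon of the partner, carries a methyl group and a pentafluorophenyl ring. The step drawn here, read from left to right, is a 1,3-dipolar cycloaddition of a nitrile imine to a carbonyl group.

Now take the molecules one at a time. The first on the left is the nitrile imine, a chain of three atoms in which C2 is triple-bonded to N5 and N5 is singly bonded to N8. N5 bears a formal positive charge and N8 a formal negative charge. The second is a ketone, with O4 double-bonded to C3. On the right stands one neutral molecule, built on a five-membered ring of N8, N5, C2, O4 and C3.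

Two bonds are new on that side. C2-O4 forms at one end of the chain, where the carbonyl oxygen joins, and N8-C3 forms at the other end, where the carbonyl carbon joins. No pair of bonded atoms comes apart. O4-C3 drops to a single bond, and C2-N5 is a double bond in the product. The formal charges on N5 and N8 are gone, and N8 ends with three single bonds, to its methyl group, to N5 and to C3. C3 now bears four different groups, and the product is drawn with one configuration at that centre.

All energies are electronic energies in the gas phase; each reaction energy is taken between the separate, relaxed molecules of the two sides; both levels are run on one set of geometries, from B3LYP-D3(BJ)/def2-SVP. From B3LYP/def2-SVP to B3LYP-D3(BJ)/def2-SVP this step's reaction energy goes from -40.5 kcal/mol to -49.1 kcal/mol: a shift of -8.6 kcal/mol. Among the 80 steps counted for this class, shifts run from -8.6 kcal/mol to -4.4 kcal/mol in eight cases of ten, with a median of -6.5 kcal/mol; among those counted, this step lies at the lower end of that span. As to a further step of the class, take 6.5 kcal/mol off its reaction energy at B3LYP/def2-SVP to estimate the one at B3LYP-D3(BJ)/def2-SVP, give or take 2.1 kcal/mol, that span's farthest reach from its median; that margin is on the change of level alone. Applied to this step, the rule turns -40.5 kcal/mol into -47.0 kcal/mol (less 6.5 kcal/mol); the calculation at B3LYP-D3(BJ)/def2-SVP has -49.1 kcal/mol, 2.1 kcal/mol away, inside the margin; without the median shift the two values lie 8.6 kcal/mol apart.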